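`C=[C:2]1[C:7](=O)[O:1][CH2:5]1`

The reaction as drawn has a carbonyl oxygen on C7 and a methylene group, outside the ring, double-bonded to C2, and C2 and C7 are neighbours in a four-membered ring: `C=[C:2]1[C:7](=O)[O:1][CH2:5]1>>C=[C:2]=[CH2:5].O=[C:7]=[O:1]`. This step is classed by the bonds that change in it: a carbon-carbon bond breaks, a carbon-oxygen bond breaks, a carbon-carbon single bond becomes a double bond and a carbon-oxygen single bond becomes a double bond; the other members are steps that start from one molecule, taken from two public data sets and computed anew, that share this pattern. For the class it counts which bonds change and which of them share an atom, nothing else in the molecule; no member has more than 9 non-hydrogen atoms. The reactant `C=[C:2]1[CH2:5][O:1][C:7]1=O` is a lactone whose ring runs from C2 to C7, on to O1, on to C5 and back to C2. O1 is the ester oxygen, bonded to the carbonyl carbon C7 and to the methylene carbon C5. C2 bears no hydrogen: it is an alkene carbon bonded to C7, to C5 and to the methylene group outside the ring. C5 bears two hydrogens. The two ring bonds that break share no atom: C7-C2 breaks and C5-O1 breaks. C5-C2 rises to a double bond, and C7-O1 rises to a double bond. Two separate molecules are new: allene `C=[C:2]=[CH2:5]`, where C2 bears a double bond to each of its two carbon neighbours and C5 is a methylene end, and carbon dioxide `O=[C:7]=[O:1]`, where C7 bears two oxygens, O1 among them, each by a double bond. On geometries from B3LYP-D3(BJ)/def2-SVP throughout: electronic energies in the gas phase, with barriers from the minimum at the reactant end of the path. -0.8 kcal/mol: by so much this step's barrier moves from M06-2X/def2-TZVP, 54.4 kcal/mol, to ωB97M-V/def2-TZVP, 53.6 kcal/mol. That move has a median of -0.9 kcal/mol in its class (99 steps computed alike) and runs from -1.5 kcal/mol to +0.7 kcal/mol in eight of ten: this step lies inside that span. The class moves by -0.9 kcal/mol in the median, by less than its allowance; on a single step the median may help or not; what carries over to a next step computed alike is the barrier at M06-2X/def2-TZVP plus the class's median, with an allowance of 1.6 kcal/mol, as an estimate of the barrier at ωB97M-V/def2-TZVP: in the class itself that held for eight of ten or more of the steps. With nothing added this step's barriers at M06-2X/def2-TZVP and at ωB97M-V/def2-TZVP lie 0.8 kcal/mol apart; the sum with the median, 53.5 kcal/mol, is 0.1 kcal/mol off, within the allowance. The 99 steps counted include this step.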